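`COC(OC)[C@H:1]1[CH2:4][C:9](C(F)(F)F)=[N:3]1`

How far must C4-C1 stretch before this ring opens, and what does the opening cost? Note to self: start from the drawing, `COC(OC)[C@H:1]1[CH2:4][C:9](C(F)(F)F)=[N:3]1>>COC(OC)/[CH:1]=[N:3]/[C:9](C(F)(F)F)=[CH2:4]`.

As drawn, from left to right, this step is a four-electron ring opening of a 1-azetine.

The reactant has a four-membered ring. Its ring atoms are C1, C4, C9 and N3. C1 carries the dimethoxymethyl group, C4 is a methylene, and C9 carries the trifluoromethyl group and is double-bonded to N3. One bond breaks, C4-C1, and none forms. The product is an open chain: C4-C9 rises to a double bond, N3-C1 rises to a double bond and C9-N3 drops to a single bond. So the open questions are these. How long is the breaking bond at the saddle point? Do the three other bonds keep pace with it? Does either carbon of the breaking bond pick up charge?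

Length comes straight from the optimised structures, with C4-C1 at 1.56 Å at the reactant end of the path and C4-C1 at 2.10 Å at the transition state. For the progress of the bonds, note the convention: the bond orders are of Wiberg's kind, in the IAO basis and the charges are IAO charges, at B3LYP-D3(BJ)/def2-SVP. In those terms, C4-C1 has made 43% of its change in bond order at the transition state. The saddle point carries C4-C1 with a bond order of 0.58. The three remaining bonds show C4-C9 with a bond order of 1.32, N3-C1 with a bond order of 1.32 and C9-N3 with a bond order of 1.56.

Now the charge on the two carbons. The calculation sets -0.29 e on C4 at the reactant end of the path beside -0.33 e on C4 at the transition state. Next to that stand 0.00 e on C1 at the reactant end of the path and 0.03 e on C1 at the transition state.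

Where does this point lie on the path? The transition state is central. The path has a single stage. The saddle point has a single imaginary frequency of 654i cm-1.

Now the cost. The level is B3LYP-D3(BJ)/def2-TZVP//B3LYP-D3(BJ)/def2-SVP in the gas phase and the energies are given in electronic energy, unless something else is named; a barrier is counted from the reactant at its lowest located minimum. The barrier in electronic energy above the reactant at its lowest located minimum in the gas phase, always with the saddle point and the minima on both sides as optimised at B3LYP-D3(BJ)/def2-SVP, comes to 35.4 kcal/mol at B3LYP-D3(BJ)/def2-SVP, 35.4 kcal/mol at B3LYP-D3(BJ)/6-31G(d), 38.5 kcal/mol at M06-2X/6-31G(d), 40.2 kcal/mol at ωB97X-D/def2-SVP and 33.7 kcal/mol at B3LYP-D3(BJ)/def2-TZVP. Does a polar continuum shift that? Going from the gas phase to the SMD (solvation model based on density) continuum model of acetonitrile at B3LYP-D3(BJ)/def2-SVP, in electronic energy, moves the barrier, counted from the reactant at its lowest located minimum, by 0.4 kcal/mol, which counts as about the same.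

Where does the step end? The open chain closes the account with a -7.9 kcal/mol reaction energy in electronic energy between the separate, relaxed molecules of the two sides at B3LYP-D3(BJ)/def2-TZVP//B3LYP-D3(BJ)/def2-SVP in the gas phase.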